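Which bonds have to be made, and which broken? You are looking for one bond to make and two to break in this reaction: `CS[C:4](=[S:1])[O:9][C@@:7](C)(C(C)C)[CH3:3]>>CS[C:4]([SH:1])=[O:9].CC(C)[C:7](C)=[CH2:3]`. As drawn, from left to right, this step is a Chugaev elimination. The bond to make is H3-S1, and the bonds to break are H3-C3 and C7-O9.

What is the starting molecule? It is a xanthate ester, `CS[C:4](=[S:1])[O:9][C:7](C)([CH3:3])C(C)C`. Begin at its central carbon, C4, which carries a methylthio group, a double bond to S1 and a single bond to O9. Does the methylthio group take part? Its sulfur and its methyl carbon bear no labels, and no bond of theirs is on the list of changes.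

What stands on the far side of O9? You find C7, a tertiary carbon that bears O9, a methyl group, an isopropyl group and C3. C3 is a second methyl carbon on C7, and H3 is one of its three hydrogens. The isopropyl group also has a hydrogen on the carbon next to C7, but the reaction as drawn takes H3 from C3.

Where does H3 go? It passes from C3 to S1. At the saddle point the reacting atoms form a ring of six atoms: S1, C4, O9, C7, C3 and H3.

What comes out? You get two molecules. In `CS[C:4](=[O:9])[SH:1]`, O9-C4 rises to a double bond and C4-S1 drops to a single bond, and S1 now bears the former H3. In `[CH2:3]=[C:7](C)C(C)C`, C3-C7 rises to a double bond: C3 is now a methylene end, and C7 bears the methyl and isopropyl groups.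

Counted from the reactant at its lowest located minimum: electronic energies, gas phase, geometries from B3LYP-D3(BJ)/def2-SVP throughout. Between B3LYP-D3(BJ)/def2-SVP and B3LYP-D3(BJ)/def2-TZVP this step's barrier moves by -2.0 kcal/mol: from 27.4 kcal/mol to 25.4 kcal/mol. Among the 94 steps of its class computed alike the median move is -1.6 kcal/mol; between -2.3 kcal/mol and -1.0 kcal/mol lie eight of ten: this step lies inside that span. The barrier at B3LYP-D3(BJ)/def2-SVP with the class's median added came within 0.7 kcal/mol of the barrier at B3LYP-D3(BJ)/def2-TZVP in eight of ten or more of these steps: allow for as much on a next step of the class. On this step itself 27.4 kcal/mol with the median added gives 25.8 kcal/mol, 0.4 kcal/mol from the 25.4 kcal/mol at B3LYP-D3(BJ)/def2-TZVP: within that allowance; without the median added the miss is 2.0 kcal/mol; this step is one of the 94 steps counted. B3LYP-D3(BJ)/def2-TZVP puts this step's barrier too low: on the same geometries ωB97M-V/def2-TZVP gives 33.5 kcal/mol.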